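At the reactant end of the path stand two neutral molecules, and every bond is still as drawn. One is the sulfide `C[S:4]C`, with sulfur S4 carrying two methyl groups. The other is `CC[CH:5](CC)[F:7]`, a chain of five carbons with C5 in the middle, and C5 carries fluorine F7, one hydrogen and two ethyl groups. The whole change is written `C[S:4]C.CC[CH:5](CC)[F:7]>>CC[CH:5](CC)[S+:4](C)C.[F-:7]`. The step drawn here, read from left to right, is a bimolecular alkylation of a sulfide by an alkyl halide to a sulfonium salt.

Set the two sides against each other and two bonds change: S4-C5 forms and C5-F7 breaks. C5 keeps its hydrogen and both ethyl groups, and S4 keeps both methyl groups. On the right three carbons are bonded to S4, two methyl carbons and C5. S4 now carries a positive charge and F7 stands alone as fluoride with a negative charge, so two neutral molecules become a pair of ions. The drawing gives both ends of the step and says nothing on what lies between them.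

Bond orders are Wiberg bond orders in the IAO basis. Two bonds are enough to watch on the way, S4-C5 and C5-F7, each by its length and its bond order. For the heights along the way, the level is B3LYP-D3(BJ)/ma-def2-SVP (with p functions on hydrogen) in a conductor-like polarizable continuum model of acetonitrile and the energies are given in electronic energy, unless something else is named; a barrier is counted from the complex of the two partners; the geometries were optimised in that medium too. The path has a single stage.

Look at the distances from C5 to S4 and to F7. 25% into the stretch of the path in which the bonds change, the electronic energy at B3LYP-D3(BJ)/ma-def2-SVP (with p functions on hydrogen) in a conductor-like polarizable continuum model of acetonitrile stands at 24.2 kcal/mol above the complex of the two partners; S4-C5 is 2.77 Å long (bond order 0.12), C5-F7 is 1.84 Å long (0.52).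

Where does the transition state lie? The transition state comes at 56% of the stretch of the path in which the bonds change. How high is the climb to that point? The calculation finds a barrier in electronic energy above the complex of the two partners at B3LYP-D3(BJ)/ma-def2-SVP (with p functions on hydrogen) in a conductor-like polarizable continuum model of acetonitrile that comes to 31.8 kcal/mol. Right beside it stands a barrier in electronic energy above the complex of the two partners at ωB97M-V/def2-TZVP//B3LYP-D3(BJ)/ma-def2-SVP (with p functions on hydrogen) in a conductor-like polarizable continuum model of acetonitrile that comes to 40.7 kcal/mol. How far has the change in bond order gone at that point, counting S4-C5 and C5-F7 as a pair? The two forming and breaking bonds have made 62% of their change in bond order at the transition state, on average: by that measure (under 40% early, over 60% late) it is late; where it lies on the way, in per cent of the stretch, is another measure.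

Now look again at the distances from C5 to S4 and to F7. 98% into the stretch of the path in which the bonds change, the electronic energy at B3LYP-D3(BJ)/ma-def2-SVP (with p functions on hydrogen) in a conductor-like polarizable continuum model of acetonitrile stands at 23.3 kcal/mol above the complex of the two partners; S4-C5 is 2.05 Å long (bond order 0.81), C5-F7 is 2.67 Å long (0.03). At 98% of that stretch the path is not yet at its end: the energy there lies 10.4 kcal/mol above the minimum at the product end of the path. The step comes out with a reaction energy in electronic energy between the minima at the two ends of the path at B3LYP-D3(BJ)/ma-def2-SVP (with p functions on hydrogen) in a conductor-like polarizable continuum model of acetonitrile that comes to 12.9 kcal/mol.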